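`COC(=O)N[c:3]1nc[cH:8][n:4][n:9]1.c1cncc([C:6]#[CH:1])c1`

What does it take to make C3-C6 and C8-C1 and to break C3-N9 and N4-C8 in `COC(=O)N[c:3]1nc[cH:8][n:4][n:9]1.c1cncc([C:6]#[CH:1])c1>>COC(=O)N[c:3]1nc[cH:8][cH:1][c:6]1-c1cccnc1.[N:4]#[N:9]`?

As drawn, from left to right, this step is a Diels-Alder reaction of a triazine or pyridazine with an alkyne in which dinitrogen leaves in the same kinetic step. From the saddle point the path followed at this level leads down to the aromatic ring and dinitrogen and passes the bicyclic adduct's geometry without stopping at a minimum.

Which molecule brings the ring that opens? That is `COC(=O)N[c:3]1nc[cH:8][n:4][n:9]1`, a six-membered ring of three nitrogen and three carbon atoms. Going round it from C3, one meets N9, N4, C8, an unlabelled carbon with its hydrogen, and an unlabelled nitrogen bonded to C3.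

What sits at the two ring carbons that react? C3 carries the nitrogen of a methyl carbamate, and that nitrogen has one hydrogen. C8 carries a hydrogen.

What does the partner bring? `[CH:1]#[C:6]c1cccnc1` is a terminal alkyne on a pyridine ring. C1 is the alkyne end and bears a hydrogen. C6 is bonded to the ring carbon that is separated from the pyridine nitrogen by one carbon.

Where does each atom end up? C6 is joined to C3, and C1 is joined to C8. Cut from the ring, N4 and N9 stand as `N#N`, with a triple bond between them. C6-C1, a triple bond in the alkyne, is a ring bond in the product. That product, `COC(=O)N[c:3]1nc[cH:8][cH:1][c:6]1-c1cccnc1`, has a new pyridine ring, on which the carbamate nitrogen at C3 stands next to the pyridyl group at C6.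

The structures are the gas-phase ones throughout, and a solvent model is laid on them in single-point calculations; every barrier here is an electronic energy at B3LYP-D3(BJ)/def2-SVP; the zero of every barrier is the separated molecules. This step's barrier stands at 16.4 kcal/mol in a conductor-like polarizable continuum model of acetonitrile and at 17.8 kcal/mol in the SMD (solvation model based on density) continuum model of acetonitrile; that makes a shift of +1.4 kcal/mol.

Looking at all 208 counted steps of this class, the median of the shifts is +0.9 kcal/mol, and +0.4 kcal/mol to +1.4 kcal/mol is the span of eight in ten; this step is one of the counted; it lies at the upper edge of that span.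

Should a further step of the class come up, add 0.9 kcal/mol to its barrier in the conductor-like model of acetonitrile to estimate the one in the SMD model of acetonitrile; the margin that goes with the estimate is 0.5 kcal/mol (so far does the span reach from its median); the margin speaks of the shift alone and leaves open whether either model is right; more than half of the median shift is margin here (0.5 kcal/mol of 0.9 kcal/mol): the direction carries to a further step, the size much less so.

Taking this step as the case, 16.4 kcal/mol plus 0.9 kcal/mol is 17.3 kcal/mol; computed in the SMD model of acetonitrile, the barrier is 17.8 kcal/mol, a distance of 0.5 kcal/mol, inside the margin; with nothing added the gap would be 1.4 kcal/mol. On the same geometries the more reliable ωB97M-V/def2-TZVP puts this step's gas-phase barrier 9.0 kcal/mol higher than B3LYP-D3(BJ)/def2-SVP does.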